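Start with the groups on the reacting atoms, as the drawing gives them: `COC(=O)[C:3](/[CH:4]=[N:2]/c1cccc(F)c1)=[N+:1]=[N-:8]>>COC(=O)[c:3]1[cH:4][n:2](-c2cccc(F)c2)[n:8][n:1]1`. As drawn, from left to right, this step is a ring closure of an alpha-diazoimine to a 1,2,3-triazole.

The reactant is an open chain with no ring between its reacting atoms. C3 carries a methyl ester and the diazo unit, in which the inner nitrogen N1 bears a formal plus charge and the end nitrogen N8 a formal minus charge. C3 is also bonded to C4, a carbon with one hydrogen. C4 is double-bonded to N2, the imine nitrogen, and N2 carries a phenyl ring with a fluorine in the meta position.

One bond forms, N2-N8, and it joins the end of the diazo unit to the imine nitrogen. The product is a five-membered ring, and its atoms run C3, C4, N2, N8, N1. In the drawing of the product, N2-C4 and C3-N1 drop to single bonds and C4-C3 rises to a double bond. The two formal charges of the diazo unit are gone from that drawing. N2 now has three single bonds, to C4, to N8 and to the aryl carbon. No atom leaves and none comes in: one molecule goes in, and one molecule with the same atoms comes out.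

Each barrier stands above the reactant at its lowest located minimum; nothing was optimised in a solvent model: the gas-phase geometries are kept, and the energy in such a model is computed on them as they are; barriers are told in electronic energy, at B3LYP-D3(BJ)/def2-SVP. For this step a barrier of 7.7 kcal/mol in a conductor-like polarizable continuum model of acetonitrile stands beside one of 7.1 kcal/mol in the SMD (solvation model based on density) continuum model of acetonitrile, and the shift is -0.6 kcal/mol. Taking the 92 counted steps of the class together, the same change of model shifts the barrier by -0.6 kcal/mol in the median, and by -0.7 kcal/mol to -0.4 kcal/mol in eight of ten; this step, itself counted, lies within that span. Turning to a further step of this class, take 0.6 kcal/mol off its barrier in the conductor-like model of acetonitrile to estimate the one in the SMD model of acetonitrile, in most cases within 0.2 kcal/mol, the farthest that the span runs from its median; the margin speaks of the shift alone and leaves open whether either model is right. Put to this step, the rule gives 7.7 kcal/mol less 0.6 kcal/mol, or 7.1 kcal/mol: to the tenth the barrier computed in the SMD model of acetonitrile; without the 0.6 kcal/mol of the rule the gap is 0.6 kcal/mol.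

How often such an estimate holds was counted on some computed cases of the class; for further cases it may hold less often.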